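The two reactions share one alkyne, and the group that varies sits on the diazo carbon. The acetyl member is drawn as `CC(=O)[CH:8]=[N+:9]=[N-:3].c1cc(C[C:2]#[CH:5])co1>>CC(=O)[C@@H:8]1[N:9]=[N:3][C:2](Cc2ccoc2)=[CH:5]1`, and the methoxycarbonyl member as `COC(=O)[CH:8]=[N+:9]=[N-:3].c1cc(C[C:2]#[CH:5])co1>>COC(=O)[C@@H:8]1[N:9]=[N:3][C:2](Cc2ccoc2)=[CH:5]1`.

C8 carries a hydrogen, the carbonyl group and N9, and N9 is joined to the terminal nitrogen N3. In the alkyne, C5 is the terminal carbon and C2 is the inner one, tied through one methylene carbon to the furan ring. Two bonds form, C8-C5 and N3-C2, and a ring of five atoms closes. In the drawn product C8-N9 is a single bond, while N9-N3 and C5-C2 are double bonds. The one change lies on the carbonyl carbon: a methyl group in the acetyl member, a methoxy group in the other. The acetyl or methoxycarbonyl group stands directly on C8, an atom that gains a bond.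

What should this change do to the barrier? The forecaster judged that the comparison would rest on ketone against ester as the acceptor on the dipole. It reasoned that the ketone would be the stronger acceptor, since the ester oxygen would pass its lone pair into the carbonyl. The stronger acceptor should lower the empty orbital of the dipole further and should improve its match with the filled orbital of the alkyne. The forecaster expected a penalty in return, since the ketone should conjugate strongly with C8 and that conjugation would loosen on the way to the transition state. The forecaster judged that penalty to be smaller than the electronic advantage. The forecaster concluded that the acetyl member would have the lower barrier. It guessed the size of the gap too.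

The setting, unless another is named: electronic energy, ωB97M-V/def2-TZVP//B3LYP-D3(BJ)/def2-SVP, the gas phase, with a barrier measured from the separated molecules. On the direction of the effect, the blind forecast that the acetyl member would have the lower barrier holds: the barrier in electronic energy above the separated molecules at ωB97M-V/def2-TZVP//B3LYP-D3(BJ)/def2-SVP in the gas phase for the methoxycarbonyl member, 18.7 kcal/mol, is higher than that for the acetyl member, 17.0 kcal/mol. The blind forecast of 1.5 kcal/mol for the gap by which the acetyl member would lie below the other, both barriers taken in electronic energy above the separated molecules at ωB97M-V/def2-TZVP//B3LYP-D3(BJ)/def2-SVP in the gas phase, came out 0.2 kcal/mol too small, which counts as a hit.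

What does the change do to the barrier itself? In the calculation, the barrier in electronic energy above the separated molecules at ωB97M-V/def2-TZVP//B3LYP-D3(BJ)/def2-SVP in the gas phase of the methoxycarbonyl member lies 1.7 kcal/mol above that of the acetyl member.

How does each transition state look? The reacting atoms form a ring of five atoms in each member, and the carbonyl group on C8 is s-trans in each. The group stands on C8. The next bond to ask about is C8-C5, then N3-C2, and then the charges on the four atoms that gain a bond. Bond orders are Wiberg bond orders in the IAO basis and charges are IAO charges, at B3LYP-D3(BJ)/def2-SVP. Across these bonds and atoms, the two members are about the same in the C8-C5 distance, the N3-C2 distance, the charge on C8, the charge on N3, the charge on C5 and the charge on C2, all at the transition state. As to where each member stands on its path, the transition state is early in both members.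

Where does the step end? At the end of the step, the reaction energy in electronic energy between the separate, relaxed molecules of the two sides at ωB97M-V/def2-TZVP//B3LYP-D3(BJ)/def2-SVP in the gas phase for the acetyl member, -51.3 kcal/mol, is lower than that for the methoxycarbonyl member, -49.1 kcal/mol.

One question is left: how far does the effect on the barrier hang on the level used for the energies? The barrier in electronic energy above the separated molecules at B3LYP-D3(BJ)/def2-SVP in the gas phase for the acetyl member, 13.3 kcal/mol, and that for the methoxycarbonyl member, 13.9 kcal/mol, are about the same.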